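The ring in which the bonds change has six atoms at the saddle point, and they can be picked straight out of the reaction as drawn: `CCO[C@@H:1]([CH:7]=[CH2:4])[O:3][C:5]#[N:8]>>CCO/[CH:1]=[CH:7]\[CH2:4][N:8]=[C:5]=[O:3]`. Walk round it from the carbon that carries the ethoxy group: C1, C7, C4, N8, C5, O3, and back to C1.

Start with what the reactant holds. C1 carries a hydrogen, the ethoxy group, the vinyl group made of C7 and C4, and O3. O3 is joined to C5, and C5 is joined to N8 by a triple bond, so this is an allylic cyanate with the cyano group sitting on oxygen. N8 and C4 are the two end atoms of the chain of six, and have no bond between them and no atom in common.

Now the changes. N8-C4 forms, and it is the one new bond of the step. O3-C1 breaks, and it is the one bond lost outright. The other four bonds among these six atoms stay in place and change their order: C7-C4 drops to a single bond, C1-C7 rises to a double bond, C5-O3 rises to a double bond, and N8-C5 drops from a triple bond to a double bond.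

What comes out is an isocyanate, with N8 on the methylene carbon C4 and C5 double-bonded to both N8 and O3. The ethoxy group stays on C1, which is now an alkene carbon, so the stereocentre of the reactant is gone. The product is drawn with the ethoxy group and C4 on the same side of the C1-C7 double bond. Nothing enters and nothing leaves: reactant and product are isomers, and on a scheme this is a trade of a carbon-oxygen bond at one end of a three-carbon unit for a carbon-nitrogen bond at the other.

How high is the pass between these two structures?

Energies are electronic, at B3LYP-D3(BJ)/def2-SVP; the barrier is counted from the minimum at the reactant end of the path; each number in a solvent rests on single points at the gas-phase geometries and is set against the gas phase; 0.5 kcal/mol or less counts as about the same. The calculation gives this rearrangement a barrier of 8.3 kcal/mol in the gas phase. In acetonitrile the conductor-like model lowers the barrier by 4.1 kcal/mol and SMD lowers it by 4.8 kcal/mol. In toluene the conductor-like model lowers the barrier by 2.1 kcal/mol and SMD lowers it by 2.5 kcal/mol. In the conductor-like model the barrier comes out 2.0 kcal/mol lower in acetonitrile than in toluene. By charge is meant the IAO charge. The labelled atoms are C1, C7, C4, N8, C5 and O3 as drawn: at them N8-C4 forms, O3-C1 breaks, and C5-O3, C1-C7, N8-C5 and C7-C4 change their order. At the transition state the labelled atoms bear 0.17 e more charge, signs aside, than at the reactant end of the path. Of every 100 steps computed alike whose labelled atoms bear over 0.10 e more charge, signs aside, at the transition state, acetonitrile in the conductor-like model lowers the barrier in 64, leaves it about the same in 21 and raises it in 15: this step is one of the 64 with the lower barrier; in SMD acetonitrile lowers this step's barrier.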